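Start with the drawing: `O=[C:5]=[CH2:2].C[Si](C)(C)[C:3]#[CH:6]>>C[Si](C)(C)[C:3]1=[CH:6][C:5](=O)[CH2:2]1`. C5 is the central ketene carbon and bears the oxygen, and C2 beside it is the methylene end. C3 carries the trimethylsilyl group, and C6 is the terminal alkyne carbon with its one hydrogen. The new bonds are C2-C3 and C5-C6, and C2-C5 drops to a single bond. The product is a four-membered ring. It keeps the carbonyl on C5, has a double bond between C3 and C6, and holds the silyl group on C3.

The step drawn here, read from left to right, is a [2+2] cycloaddition of a ketene with an alkyne to a cyclobutenone.

The forecaster reasoned that the electrophilic C5 would engage C6 and that C2 would close onto C3 late. It expected positive character to build at C3. The forecaster thought the silyl group would offer little electronic help there. The forecaster judged the alkyne less polarizable and less electron-rich than a typical alkene. It expected the ketene to twist out of planarity on approach, and it thought the forming ring would add to the cost. For the overall step, the forecaster reasoned that trading two pi bonds for two sigma bonds would pay well. It expected the conjugated carbonyl to help offset the cost of the four-membered ring. It also expected more energy release than in the alkene case, since it thought the alkyne pi bond weak relative to the sigma bond formed.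

How high is the climb? Barriers are counted from the separated molecules; unless something else is named they are given in electronic energy, in the gas phase, at ωB97M-V/def2-TZVP//B3LYP-D3(BJ)/def2-SVP. For this pair the calculation gives a barrier of 28.1 kcal/mol in electronic energy above the separated molecules at ωB97M-V/def2-TZVP//B3LYP-D3(BJ)/def2-SVP in the gas phase. The blind forecast of 33.0 kcal/mol for the barrier in electronic energy above the separated molecules at ωB97M-V/def2-TZVP//B3LYP-D3(BJ)/def2-SVP in the gas phase came out 4.9 kcal/mol too high.

The same saddle point can also be read from the minimum where the two molecules already sit together. From that starting point comes a barrier of 31.6 kcal/mol in electronic energy above the complex of the two partners at ωB97M-V/def2-TZVP//B3LYP-D3(BJ)/def2-SVP in the gas phase. Counted from the complex of the two partners the barrier in electronic energy at B3LYP-D3(BJ)/def2-SVP in the gas phase is 5.3 kcal/mol higher than counted from the separated molecules. Keep basis-set superposition in mind: with a double-zeta basis, partners that sit close use each other's basis functions, so the complex and the saddle point both come out a few kcal/mol too low relative to the separated molecules.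

Now keep the structures and change only the method behind the energy. Keeping the structures of the saddle point and of the minima on both sides as B3LYP-D3(BJ)/def2-SVP gave them, the barrier in electronic energy above the separated molecules in the gas phase is 20.3 kcal/mol at B3LYP-D3(BJ)/def2-SVP, 23.4 kcal/mol at B3LYP/6-31G(d), 17.5 kcal/mol at B3LYP-D3(BJ)/6-31G(d), 29.1 kcal/mol at M06-2X/def2-TZVP and 28.1 kcal/mol at ωB97M-V/def2-TZVP. Read as shifts, in electronic energy in the gas phase, the change from B3LYP-D3(BJ)/def2-SVP to B3LYP/6-31G(d)//B3LYP-D3(BJ)/def2-SVP raises the barrier, counted from the separated molecules, by 3.1 kcal/mol. In the same way, in electronic energy in the gas phase, the change from B3LYP-D3(BJ)/def2-SVP to B3LYP-D3(BJ)/6-31G(d)//B3LYP-D3(BJ)/def2-SVP lowers the barrier, counted from the separated molecules, by 2.8 kcal/mol. Likewise, in electronic energy in the gas phase, the change from B3LYP-D3(BJ)/def2-SVP to M06-2X/def2-TZVP//B3LYP-D3(BJ)/def2-SVP raises the barrier, counted from the separated molecules, by 8.8 kcal/mol.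

The last thing to vary is the medium around the molecules. Going from the gas phase to a conductor-like polarizable continuum model of acetonitrile at B3LYP-D3(BJ)/def2-SVP, in electronic energy, lowers the barrier, counted from the separated molecules, by 1.4 kcal/mol, and going from the gas phase to the SMD (solvation model based on density) continuum model of acetonitrile at B3LYP-D3(BJ)/def2-SVP, in electronic energy, lowers the barrier, counted from the separated molecules, by 2.4 kcal/mol. For the second solvent, going from the gas phase to a conductor-like polarizable continuum model of toluene at B3LYP-D3(BJ)/def2-SVP, in electronic energy, moves the barrier, counted from the separated molecules, by 0.6 kcal/mol, which counts as about the same, and going from the gas phase to the SMD (solvation model based on density) continuum model of toluene at B3LYP-D3(BJ)/def2-SVP, in electronic energy, lowers the barrier, counted from the separated molecules, by 2.1 kcal/mol.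

That leaves where the step leads. The path has a reaction energy in electronic energy between the minima at the two ends of the path at ωB97M-V/def2-TZVP//B3LYP-D3(BJ)/def2-SVP in the gas phase that comes to -26.8 kcal/mol. It also has a reaction energy in electronic energy between the minima at the two ends of the path at B3LYP-D3(BJ)/def2-SVP in the gas phase that comes to -29.4 kcal/mol. The step shows a reaction energy in electronic energy between the separate, relaxed molecules of the two sides at ωB97M-V/def2-TZVP//B3LYP-D3(BJ)/def2-SVP in the gas phase that comes to -30.3 kcal/mol. The blind forecast of -36.0 kcal/mol for the reaction energy in electronic energy between the separate, relaxed molecules of the two sides at ωB97M-V/def2-TZVP//B3LYP-D3(BJ)/def2-SVP in the gas phase came out 5.7 kcal/mol too low.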